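Which bonds have to be made and broken, and between which labelled atoms, in `CC(C)/[CH:2]=[S+:4]/[O-:1].C[C:9](C1CC1)=[CH2:6]>>CC(C)[C@@H:2]1[S:4][O:1][C@:9](C)(C2CC2)[CH2:6]1`?

The step drawn here, read from left to right, is a 1,3-dipolar cycloaddition of a sulfine (a thiocarbonyl oxide) to an alkene.

Two bonds have to be made: C2-C6 and O1-C9. As drawn, no bond breaks outright. Two double bonds change instead: C2-S4 drops to a single bond, and C6-C9 drops to a single bond.

Take the molecule on the left, `CC(C)/[CH:2]=[S+:4]/[O-:1]`, one atom at a time. C2 bears one hydrogen and an isopropyl group, and it is doubly bonded to S4. S4 carries a formal positive charge and is singly bonded to O1, which carries a formal negative charge. The chain C2, S4, O1 is the three-atom unit of the sulfine, with C2 and O1 at its ends and sulfur in the middle.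

Its partner, `[CH2:6]=[C:9](C)C1CC1`, is an alkene with two unlike ends. C6 is a methylene end with two hydrogens. C9 bears no hydrogen; it carries a methyl group and a cyclopropyl group, and that three-membered carbon ring stands unchanged on both sides of the drawing.

The labels give the pairing of the ends: C2 of the sulfine joins the methylene end C6, and O1 joins the substituted carbon C9.

The product, `CC(C)[C@H:2]1[CH2:6][C@@:9](C)(C2CC2)[O:1][S:4]1`, has a new ring of five atoms: C2, S4, O1, C9 and C6. Its sulfur and oxygen carry no formal charge. C2 keeps its hydrogen and isopropyl group, C9 keeps its methyl and cyclopropyl groups, and the drawing gives each of these two carbons a defined configuration.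

Gas phase, electronic energies, barriers from the separated molecules; the geometries come from B3LYP-D3(BJ)/def2-SVP. From B3LYP-D3(BJ)/def2-SVP to B3LYP-D3(BJ)/def2-TZVP this step's barrier goes from 5.4 kcal/mol to 13.9 kcal/mol: by +8.5 kcal/mol. Its class, 435 steps computed alike, has a median of +9.3 kcal/mol for that change, with eight of ten from +7.8 kcal/mol to +11.0 kcal/mol: this step lies inside that span. What to allow for on a next step of this class computed alike: 1.7 kcal/mol around the barrier at B3LYP-D3(BJ)/def2-SVP with the class's median added, as in eight of ten or more of these steps. On this step itself 5.4 kcal/mol with the median added gives 14.7 kcal/mol, 0.8 kcal/mol from the 13.9 kcal/mol at B3LYP-D3(BJ)/def2-TZVP: within that allowance; with nothing added the two barriers lie 8.5 kcal/mol apart; this step is one of the 435 steps counted.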